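Question: which bonds change in the rearrangement of neopentyl isocyanide to its cyano isomer, and how high is the barrier of that step?

On the left of `CC(C)(C)[CH2:1][N+:2]#[C-:3]>>CC(C)(C)[CH2:1][C:3]#[N:2]`, a tert-butyl group sits on the methylene carbon C1, and C1 in turn carries N2, the inner atom of the isocyano group. N2 bears a formal positive charge and stands in a triple bond to the terminal carbon C3, which bears a formal negative charge. C1 has four neighbours: the quaternary carbon of the tert-butyl group, two hydrogens and N2. On the right, the same seven heavy atoms appear in another order. C3 stands between C1 and N2, N2 is the terminal atom, and neither bears a formal charge.

Reading the two sides against each other gives the bond changes. The C1-C3 bond forms and the C1-N2 bond breaks in the same step. A nitrogen-carbon triple bond appears on both sides as drawn, so the two atoms of that group stay bonded to each other; what changes is which of them is bonded to C1. The tert-butyl group, with its three methyl groups, stays on C1, and C1 keeps both hydrogens. Nothing enters from outside and nothing leaves: one molecule goes in, one comes out, and the two are isomers. The reaction is therefore a shift of C1, with its tert-butyl group and its hydrogens, from one end of the triple bond to the other. The formal charges drawn on N2 and C3 are absent from the product. What remains to be answered is the height of the saddle point between the two minima.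

No structure was relaxed in a solvent: each number there rests on single points at the gas-phase geometries and is set against the gas phase; energies are electronic, at B3LYP-D3(BJ)/def2-SVP, the barrier counted from the minimum at the reactant end of the path; 0.5 kcal/mol or less counts as about the same. For the shift of C1, the calculation finds a barrier of 44.3 kcal/mol in the gas phase. In the conductor-like model acetonitrile raises the barrier by 0.3 kcal/mol and toluene raises it by 0.2 kcal/mol: both count as about the same as in the gas phase. In SMD acetonitrile lowers the barrier by 0.2 kcal/mol and toluene lowers it by 0.1 kcal/mol: both count as about the same as in the gas phase. The conductor-like model and SMD lie within 0.5 kcal/mol of each other in the barrier, for each solvent. The charges are IAO charges. The labelled atoms are, as drawn, the methylene carbon C1, the nitrogen N2 and the terminal carbon C3 of the isocyano group, and at them the C1-C3 bond forms and the C1-N2 bond breaks. Signs aside, the labelled atoms bear about as much charge at the transition state as at the reactant end of the path. Of every 100 steps computed alike whose labelled atoms bear about as much charge, signs aside, at the transition state, acetonitrile in the conductor-like model lowers the barrier in 48, leaves it about the same in 35 and raises it in 17: this step is one of the 35 with about the same barrier; in SMD acetonitrile leaves this step's barrier about the same.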